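Student: Take `N#C[C:9]1=[C:5](C2CCC2)[C@@H:6]2O[C@H:4]1[CH:7]=[CH:2]2>>N#C[C:9]#[C:5]C1CCC1.o1[cH:6][cH:2][cH:7][cH:4]1`. What does the path of this step look like, from the bridged ring system on the left to the two molecules on the right?

Tutor: Begin with the bonds that have to be made and broken. Of these two kinds, the drawing marks only breaking: C6-C5 breaks and C4-C9 breaks. As drawn, from left to right, this step is a retro-Diels-Alder loss of an alkyne from a 7-oxanorbornadiene to a furan.

Now read the reactant atom by atom. C6 and C4 are the two bridgehead carbons, and the oxygen links them. C6 is bonded to C5, C2 and the oxygen; C4 is bonded to C9, C7 and the oxygen. Two carbon bridges of two atoms each run between C6 and C4: C5 and C9, joined by a double bond, and C2 and C7, joined by another double bond. C9 carries the cyano group, and C5 carries the cyclobutyl ring. The oxygen, C6, C2, C7 and C4 make a five-membered ring, and the oxygen, C6, C5, C9 and C4 make a second one. The carbons C4, C9, C5, C6, C2 and C7 make a six-membered ring.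

On the right-hand side, the ring of the oxygen, C6, C2, C7 and C4 remains as the furan `[cH:7]1[cH:2][cH:6]o[cH:4]1`. Drawn with alternating bonds, C6-C2 rises to a double bond, C7-C4 rises to a double bond and C2-C7 drops to a single bond. C5 and C9 leave as the alkyne `N#C[C:9]#[C:5]C1CCC1`, in which C9-C5 is drawn triple.

For the numbers that come now: the setting, unless another is named: electronic energy, B3LYP-D3(BJ)/def2-SVP, the gas phase; a barrier is measured from the minimum at the reactant end of the path. Bond orders are Wiberg bond orders in the IAO basis. The path has a single stage.

Where does the transition state lie? The transition state comes at 48% of the stretch of the path in which the bonds change. Now look at C6-C5 and C4-C9 there. At 48% of the stretch of the path in which the bonds change the electronic energy at B3LYP-D3(BJ)/def2-SVP in the gas phase is 31.3 kcal/mol above the minimum at the reactant end of the path, with C6-C5 at 1.99 Å (bond order 0.47), C4-C9 at 2.31 Å (0.30).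

How high is that barrier? The climb comes out as a barrier above the minimum at the reactant end of the path, in electronic energy at B3LYP-D3(BJ)/def2-SVP in the gas phase that comes to 31.3 kcal/mol. Beside it stands a barrier above the minimum at the reactant end of the path, in electronic energy at ωB97M-V/def2-TZVP//B3LYP-D3(BJ)/def2-SVP in the gas phase that comes to 39.0 kcal/mol.

How far have the bond changes come at the transition state? Judged by how far the bond changes have come at the transition state, 59% on average (under 40% early, over 60% late), the transition state is central; the per cent of the stretch says where it lies on the way, which is another measure.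

Then turn to C6-C5 and C4-C9 once again. At 97% of the stretch of the path in which the bonds change the electronic energy at B3LYP-D3(BJ)/def2-SVP in the gas phase is 18.3 kcal/mol above the minimum at the reactant end of the path, with C6-C5 at 2.58 Å (bond order 0.07), C4-C9 at 2.76 Å (0.04). At 97% of that stretch the path is not yet at its end: the energy there lies 12.5 kcal/mol above the minimum at the product end of the path. The calculation gives a reaction energy between the minima at the two ends of the path, in electronic energy at B3LYP-D3(BJ)/def2-SVP in the gas phase that comes to 5.8 kcal/mol.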